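`CC[C:5]#[N+:8][CH2-:1].COC[CH:9]=[CH2:6]>>CC[C:5]1=[N:8][CH2:1][CH2:6][C@H:9]1COC`

`[CH:5]#[N+:8][CH2-:1].COC[CH:9]=[CH2:6]>>COC[C@H:9]1[CH:5]=[N:8][CH2:1][CH2:6]1`

Read from left to right, both reactions drawn here are of one class: each is a 1,3-dipolar cycloaddition of a nitrile ylide to an alkene.

The single change between the two structures lies on C5 of the nitrile ylide: the ethyl member carries an ethyl group on this carbon, the hydrogen member a hydrogen atom. C5 gains a bond in the reaction, so the varied group sits directly on a reacting atom. Each ylide is a chain of three atoms, drawn with a triple bond from C5 to the positively charged N8, which is joined to the negatively charged methylene carbon C1. The partner in both members is allyl methyl ether, whose terminal carbon C6 is doubly bonded to C9, and C9 bears a methoxymethyl group. Two bonds form in both members: C5-C9 forms between the varied end of the ylide and the inner alkene carbon, and C1-C6 forms between the methylene end and the terminal alkene carbon. None breaks as drawn. C9-C6 drops to a single bond. The triple bond of the ylide appears as a double bond in the product, and the formal charges are gone. Each product is a five-membered cyclic imine. Its ring runs from C5 through N8, C1, C6 and C9, and C9 is a stereocentre that keeps the methoxymethyl group.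

Every barrier below is an electronic energy in the gas phase; the geometries come from B3LYP-D3(BJ)/def2-SVP for both levels; a barrier means, for both members, the height above the separated molecules; a gap is called only where it is larger than 1.0 kcal/mol. For the ethyl member the barrier at M06-2X/def2-TZVP is 5.0 kcal/mol, for the hydrogen member it is 7.0 kcal/mol; the gap is 2.0 kcal/mol, and the lower barrier is the ethyl member's. The ethyl member's barrier stands at 4.9 kcal/mol and the hydrogen member's at 6.8 kcal/mol at ωB97M-V/def2-TZVP: the ethyl member has the lower barrier, by 1.9 kcal/mol. The ethyl member's barrier moves by -0.1 kcal/mol from M06-2X/def2-TZVP to ωB97M-V/def2-TZVP, the hydrogen member's by -0.2 kcal/mol; the gap between the two, counted as the hydrogen member's barrier less the ethyl member's, changes from +2.0 kcal/mol to +1.9 kcal/mol, by 0.1 kcal/mol. For the 72 pairs counted in this class, which 93 reactions make up, the median size of a barrier's move is 0.3 kcal/mol, that of a gap's move 0.2 kcal/mol; 0.4 kcal/mol or less is the move of eight gaps in ten; among the 62 pairs with a called gap at M06-2X/def2-TZVP the order is the same at ωB97M-V/def2-TZVP for 59, the other way round for none and too close to call for 3; this pair is one of those counted. As for a further pair of this class, the gap at ωB97M-V/def2-TZVP is usually found within 0.4 kcal/mol of the gap at M06-2X/def2-TZVP; a barrier by itself moves by 0.3 kcal/mol in the median, more than a gap (0.2 kcal/mol) but less than twice as far; these numbers leave aside how near either level comes to the truth. This pair's gap moves by 0.1 kcal/mol, within the allowance of 0.4 kcal/mol; the ethyl member has the lower barrier at M06-2X/def2-TZVP and at ωB97M-V/def2-TZVP alike: the order holds.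

How often such an estimate holds was counted on some computed cases of the class; for further cases it may hold less often.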